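Question: which bonds change in this selenium compound as the step runs, what barrier does the calculation give for the step, where does it stand in its class, and what does that say for a next step of the class?

In the reactant `C[Se@@:9]([CH2:5][C:1](c1ccccc1)=[CH2:2])=[O:7]` the selenium atom Se9 bears a methyl group, the oxygen O7 and the methylene carbon C5. Se9 is drawn with a double bond to O7 and with a defined configuration. C5 is joined to C1, and C1 bears a phenyl group and a double bond to the terminal methylene carbon C2. The product is `C[Se:9][O:7][CH2:2][C:1](c1ccccc1)=[CH2:5]`. As drawn, from left to right, this step is a [2,3]-sigmatropic rearrangement of an allylic sulfoxide or selenoxide (the Mislow-Evans type).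

The three carbons C5, C1 and C2 make up the allyl unit. One end of it, C5, is bound to Se9; the other end, C2, carries two hydrogens and its bond to C1. O7 is bound to Se9 alone. One bond forms and one bond breaks. C2-O7 forms, joining the oxygen to the free end of the allyl unit. C5-Se9 breaks, parting the selenium from the carbon that held it. Three bonds change order as drawn. C1-C5 rises to a double bond. C2-C1 drops to a single bond. Se9-O7 drops to a single bond. At the saddle point the reacting atoms form a ring of five atoms: Se9, O7, C2, C1 and C5. New in the product is the chain from Se9 through O7 to C2: C2 now bears the oxygen, C5 is the terminal methylene, and Se9 bears the methyl group and O7. The phenyl group stays on C1.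

The geometries come from B3LYP-D3(BJ)/def2-SVP; the barriers, electronic energies in the gas phase, count from the reactant at its lowest located minimum. The barrier of this step: 9.4 kcal/mol at B3LYP-D3(BJ)/def2-SVP; 17.6 kcal/mol at ωB97M-V/def2-TZVP; the move, +8.2 kcal/mol. Of its class 63 steps are computed alike: for them that move has a median of +12.1 kcal/mol, and eight of ten lie between +7.2 kcal/mol and +13.2 kcal/mol: this step lies inside that span. A next step of this class computed alike: its barrier at B3LYP-D3(BJ)/def2-SVP plus the class's median, give or take 4.9 kcal/mol, is what to expect at ωB97M-V/def2-TZVP: it held in eight of ten or more of these steps. For this step the sum is 21.5 kcal/mol and the barrier at ωB97M-V/def2-TZVP 17.6 kcal/mol: 3.9 kcal/mol apart, within the allowance; without the median added the miss is 8.2 kcal/mol; this step is one of the 63 steps counted.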